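`CS[C:5]1=[CH:9][C@H:3]2[CH:7]=[CH:2][C@:4]1(C)[C:8](=O)[O:10]2`

C4 carries a methyl group and is bonded to the carbonyl carbon C8. Its neighbour C5 bears the methylthio group and is drawn double to C9. C3 carries one hydrogen and is bonded to the ring oxygen O10, and O10 is bonded in turn to C8. C2 and C7 carry the other drawn double bond of the ring. The step as drawn runs `CS[C:5]1=[CH:9][C@H:3]2[CH:7]=[CH:2][C@:4]1(C)[C:8](=O)[O:10]2>>CS[c:5]1[c:4](C)[cH:2][cH:7][cH:3][cH:9]1.O=[C:8]=[O:10]`.

As drawn, from left to right, this step is a retro-Diels-Alder loss of carbon dioxide from the bicyclic adduct of a 2-pyrone and an alkyne.

C4-C8 and C3-O10 break, and C8 leaves with O10 as carbon dioxide. The carbons C2, C7, C3, C9, C5 and C4 remain as the benzene ring of the other product.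

What may one expect from the structures alone? From the structures one would expect a single stage with one transition state and no intermediate. The forecaster reasoned that C4-C8 should run ahead of C3-O10 because the carbon-oxygen bond would keep partial conjugation with the carbonyl until late, a mistaken premise, since it is a lone pair on O10, not the C3-O10 bond, that is conjugated with the carbonyl. The forecaster expected a strongly exothermic step because the ring would become a benzene ring and the leaving fragment would be carbon dioxide. It concluded that the transition state should lie early. It thought that the methylthio group should lower the barrier by stabilising developing partial charge.

Now the terms of the test. Unless something else is named, an energy here is an electronic energy at B3LYP-D3(BJ)/def2-SVP in the gas phase, and a barrier is counted from the minimum at the reactant end of the path. Likewise, by bond order is meant the Wiberg bond order in the IAO basis, by charge the IAO charge.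

Where on the path does the saddle point sit? The transition state lies at 34% of the stretch of the path in which the bonds change. How is that position to be judged from the bonds? The blind forecast that the transition state would be early holds: judged by how far the bond changes have come at the transition state, 38% on average (under 40% early, over 60% late), the transition state is early; the per cent of the stretch says where it lies on the way, which is another measure.

And what do C4-C8 and C3-O10 look like there? At 34% of the stretch of the path in which the bonds change the electronic energy at B3LYP-D3(BJ)/def2-SVP in the gas phase is 13.1 kcal/mol above the minimum at the reactant end of the path, with C4-C8 at 1.75 Å (bond order 0.65), C3-O10 at 1.93 Å (0.44). Which of the two has moved further? At the transition state, C4-C8 is less advanced than C3-O10.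

How high is that saddle point? The calculation gives an 18.3 kcal/mol barrier in electronic energy above the minimum at the reactant end of the path at ωB97M-V/def2-TZVP//B3LYP-D3(BJ)/def2-SVP in the gas phase. The path's own figure is a 13.1 kcal/mol barrier in electronic energy above the minimum at the reactant end of the path at B3LYP-D3(BJ)/def2-SVP in the gas phase. The blind forecast of 27.0 kcal/mol for the barrier in electronic energy above the minimum at the reactant end of the path at B3LYP-D3(BJ)/def2-SVP in the gas phase lies 13.9 kcal/mol over the calculated value.

Do C4-C8 and C3-O10 change together, or one after the other? The blind forecast that C4-C8 would change before C3-O10 along the path does not hold: along the path C4-C8 lags behind C3-O10. Where does each bond reach its midpoint? C3-O10 is half changed at 34% of the stretch of the path in which the bonds change, and C4-C8 is half changed at 51% of that stretch.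

How many stages does the path take? The blind forecast that the path would run in one stage holds: the path runs in one stage.

What is left of C4-C8 and C3-O10 near the close of the stretch? At 96% of the stretch of the path in which the bonds change the electronic energy at B3LYP-D3(BJ)/def2-SVP in the gas phase is 23.8 kcal/mol below the minimum at the reactant end of the path, with C4-C8 at 2.37 Å (bond order 0.09), C3-O10 at 2.39 Å (0.02). At 96% of that stretch the path is not yet at its end: the energy there lies 28.5 kcal/mol above the minimum at the product end of the path. The step as a whole has a reaction energy of -52.3 kcal/mol in electronic energy between the minima at the two ends of the path at B3LYP-D3(BJ)/def2-SVP in the gas phase.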